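Seeing `C[CH:6]1[C:4](=[O:1])[CH:8]1N` drawn beside its products `[O+:1]#[C-:4]` and `C/[CH:6]=[CH:8]/N`, the forecaster thought at once of the extrusion of carbon monoxide from a three-membered ring ketone. The drawn structures say what has to happen. C4 carries the oxygen O1 and is joined to both other ring carbons. C8-C4 breaks and C6-C4 breaks, and C4 departs with O1. C4-O1 rises to a triple bond, and C8-C6 rises to a double bond in the remaining fragment. C8 bears the amino group and C6 bears the methyl group, so the two ring bonds to C4 are not alike as drawn.

The forecaster reasoned that the substituents would decide how unevenly the two bonds stretch. It reasoned that the lone pair on nitrogen could support a centre developing at C8, whereas the methyl group on C6 was thought to offer much less. The forecaster therefore expected C8-C4 to be strongly stretched at the saddle point, and it expected C6-C4 to be elongated as well but to a smaller degree. On the barrier, the forecaster argued that ring ketones of this size should give up carbon monoxide readily, and that the amino group should reduce the cost further. On the position of the transition state, the forecaster judged that the large driving force would keep it from lying late. The forecaster concluded that the uneven progress of the two bonds would make the overall position central.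

The geometry comes first. At the start of the path the optimised structure has a C8-C4 distance of 1.48 Å at the reactant end of the path and a C6-C4 distance of 1.47 Å. The bond on the side of the amino group is then followed to the saddle point, where the structure shows a C8-C4 distance of 2.03 Å at the transition state. For this distance, the forecast of 2.15 Å for C8-C4 is 0.12 Å longer than the calculated value and counts as a hit. The bond on the side of the methyl group is the next to be asked about, and the saddle point has a C6-C4 distance of 1.46 Å. The forecast of 1.78 Å for C6-C4 is 0.32 Å longer than the calculated value.

Lengths alone leave open how much bonding remains, and a second measure is available. In what comes next, the charges are IAO charges and the bond orders are of Wiberg's kind, in the IAO basis, at B3LYP-D3(BJ)/def2-SVP. The analysis assigns a bond order of 0.58 for C8-C4 at the transition state and a bond order of 1.02 for C6-C4. The carbonyl bond and the remaining ring bond complete the set, with a bond order of 2.08 for C4-O1 and a bond order of 0.97 for C8-C6. Expressed as progress, C8-C4 has made 38% of its change in bond order, while C6-C4 has made -6% of its change in bond order. Across both, the two breaking bonds have made 16% of their change in bond order on average. As to where the saddle point lies along the path, the blind forecast that the transition state would be central does not hold: this is an early transition state.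

The charges on the two substituted ring carbons can be set side by side at both places. The calculation finds C8 with a charge of -0.09 e at the reactant end of the path and C8 with a charge of -0.21 e at the transition state. For the methyl-bearing carbon it has C6 with a charge of -0.19 e at the reactant end of the path and C6 with a charge of -0.09 e at the transition state.

What remains is the energy. A convention is needed here: the level is ωB97M-V/def2-TZVP//B3LYP-D3(BJ)/def2-SVP in the gas phase and the energies are given in electronic energy, unless something else is named; a barrier is counted from the minimum at the reactant end of the path. The step as a whole has a -22.1 kcal/mol reaction energy in electronic energy between the minima at the two ends of the path at ωB97M-V/def2-TZVP//B3LYP-D3(BJ)/def2-SVP in the gas phase. Two other functionals were applied to the same structures, and one of them yields a barrier of 35.0 kcal/mol in electronic energy above the minimum at the reactant end of the path at B3LYP-D3(BJ)/def2-SVP in the gas phase. The other yields a barrier of 36.6 kcal/mol in electronic energy above the minimum at the reactant end of the path at M06-2X/def2-TZVP//B3LYP-D3(BJ)/def2-SVP in the gas phase. The reference treatment of this discussion has a barrier of 37.0 kcal/mol in electronic energy above the minimum at the reactant end of the path at ωB97M-V/def2-TZVP//B3LYP-D3(BJ)/def2-SVP in the gas phase. Regarding the height of this climb, the blind forecast of 27.0 kcal/mol for the barrier in electronic energy above the minimum at the reactant end of the path at ωB97M-V/def2-TZVP//B3LYP-D3(BJ)/def2-SVP in the gas phase lies 10.0 kcal/mol under the calculated value.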